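A: The reactant `C[Si:7](C)(C)[C@H:1]1[CH:8]=[CH:2][C:4](Cl)=[CH:9]1` is a five-membered ring with a chlorine and a trimethylsilyl group on it. The silyl group sits on the saturated carbon C1, whose ring neighbours are C8 and C9. The chlorine sits on C4, which is joined to C2 and C9.

B: Which bonds must change?

A: Si7-C8 forms and Si7-C1 breaks, so the silicon moves to the neighbouring carbon C8. C1-C9 rises to a double bond and C2-C4 rises to a double bond. C8-C2 drops to a single bond and C4-C9 drops to a single bond.

B: What would one expect from the structures alone?

A: The forecaster reasoned that silicon could bridge two ring carbons at once. It thought the ring skeleton would hardly have to distort. The forecaster expected a low barrier for this silyl shift.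

B: And the two sides of the step?

A: The forecaster inferred that reactant and product would be mirror images. Their energies should then be identical.

B: How high is the climb in the calculation?

A: The convention comes ahead of any energy: unless something else is named, an energy here is an electronic energy at ωB97M-V/def2-TZVP on geometries from B3LYP-D3(BJ)/def2-SVP in the gas phase, and a barrier is counted from the reactant at its lowest located minimum. The silyl shift meets a barrier of 13.7 kcal/mol in electronic energy above the reactant at its lowest located minimum at ωB97M-V/def2-TZVP//B3LYP-D3(BJ)/def2-SVP in the gas phase. The blind forecast of 15.0 kcal/mol for the barrier in electronic energy above the reactant at its lowest located minimum at ωB97M-V/def2-TZVP//B3LYP-D3(BJ)/def2-SVP in the gas phase was 1.3 kcal/mol too high, which counts as a hit.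

B: And the balance between the two ends?

A: The step carries a 0.0 kcal/mol reaction energy in electronic energy between the separate, relaxed molecules of the two sides at ωB97M-V/def2-TZVP//B3LYP-D3(BJ)/def2-SVP in the gas phase. The blind forecast of 0.0 kcal/mol for the reaction energy in electronic energy between the separate, relaxed molecules of the two sides at ωB97M-V/def2-TZVP//B3LYP-D3(BJ)/def2-SVP in the gas phase was exactly right, which counts as a hit.

B: This step starts from one molecule. What does the count give from the end of the path itself?

A: That starting point carries a barrier of 13.7 kcal/mol in electronic energy above the minimum at the reactant end of the path at ωB97M-V/def2-TZVP//B3LYP-D3(BJ)/def2-SVP in the gas phase.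

B: Now keep the structures and change the method.

A: With the saddle point and the minima on both sides kept as optimised at B3LYP-D3(BJ)/def2-SVP, the barrier in electronic energy above the reactant at its lowest located minimum in the gas phase comes to 15.0 kcal/mol at B3LYP-D3(BJ)/def2-SVP, 16.0 kcal/mol at B3LYP/6-31G(d), 13.0 kcal/mol at M06-2X/6-311+G(d,p), 15.3 kcal/mol at ωB97X-D/def2-SVP and 13.7 kcal/mol at ωB97M-V/def2-TZVP.

B: Set each against the level of the geometries. What comes of the smaller basis set without the dispersion term?

A: In electronic energy in the gas phase, the change from B3LYP-D3(BJ)/def2-SVP to B3LYP/6-31G(d)//B3LYP-D3(BJ)/def2-SVP raises the barrier, counted from the reactant at its lowest located minimum, by 1.1 kcal/mol.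

B: The other two?

A: Taking the next one, in electronic energy in the gas phase, the change from B3LYP-D3(BJ)/def2-SVP to M06-2X/6-311+G(d,p)//B3LYP-D3(BJ)/def2-SVP lowers the barrier, counted from the reactant at its lowest located minimum, by 1.9 kcal/mol. For the remaining level, in electronic energy in the gas phase, the change from B3LYP-D3(BJ)/def2-SVP to ωB97X-D/def2-SVP//B3LYP-D3(BJ)/def2-SVP moves the barrier, counted from the reactant at its lowest located minimum, by 0.3 kcal/mol, which counts as about the same.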